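The same two molecules, `[CH:7]#[N+:4][S-:9]` and `CC(C)(C)C(=O)[CH:3]=[CH2:8]`, can join along two paths, and the paths differ only in which carbon goes to which end. One molecule is a chain of three atoms, with carbon C7 and sulfur S9 at its two ends and N4 in the middle. As drawn, N4 carries a formal positive charge, S9 a formal negative charge, and C7 one hydrogen. The other molecule holds the carbon-carbon double bond C3-C8. C3 bears one hydrogen and the carbonyl group with its tert-butyl end, and C8 is a methylene end. Each end of the chain has to find one carbon of the double bond, and two pairings exist.

The substituted carbon at carbon path is drawn as `[CH:7]#[N+:4][S-:9].CC(C)(C)C(=O)[CH:3]=[CH2:8]>>CC(C)(C)C(=O)[C@H:3]1[CH:7]=[N:4][S:9][CH2:8]1`. Here C7-C3 forms and S9-C8 forms. The substituted carbon at sulfur path is drawn as `[CH:7]#[N+:4][S-:9].CC(C)(C)C(=O)[CH:3]=[CH2:8]>>CC(C)(C)C(=O)[C@H:3]1[S:9][N:4]=[CH:7][CH2:8]1`. Here C7-C8 forms and S9-C3 forms. On both paths C3-C8 drops to a single bond and C7-N4 drops to a double bond. N4 gains no new partner: it stays between C7 and S9. The carbonyl group and the tert-butyl end are drawn unchanged on both sides.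

Either way a five-membered ring closes, with sulfur, nitrogen and three carbons in it. The two products are `CC(C)(C)C(=O)[C@H:3]1[CH:7]=[N:4][S:9][CH2:8]1` and `CC(C)(C)C(=O)[C@@H:3]1[CH2:8][CH:7]=[N:4][S:9]1`. In the one, the carbon bearing the carbonyl group is bonded to C7 and the methylene carbon to S9. In the other, the carbon bearing the carbonyl group is bonded to S9 and the methylene carbon to C7. At the transition state, the carbonyl group is s-cis to the C3-C8 double bond on both paths.

Three questions stand open. How far have the two new bonds come at each transition state? How is charge spread over sulfur and the two carbons of the double bond at that point? Which pairing has the lower barrier, and by how much?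

The bond orders are of Wiberg's kind, in the IAO basis and the charges are IAO charges, at B3LYP-D3(BJ)/def2-SVP. For the pairing of C7 with C3 and of S9 with C8, on average the two forming bonds stand at 28% of their change in bond order at the transition state of the substituted carbon at carbon path. Three of the atoms carry 0.09 e on S9, -0.22 e on C3 and -0.24 e on C8. For the pairing of C7 with C8 and of S9 with C3, on average the two forming bonds stand at 22% of their change in bond order at the transition state of the substituted carbon at sulfur path. Here the same three atoms hold 0.04 e on S9, -0.27 e on C8 and -0.18 e on C3. As for the position of the saddle points, the transition state is early in both paths. The two paths are about the same in the charge on C7 and the synchronicity, all at the transition state.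

Now the height of each barrier. Unless something else is named, an energy here is an electronic energy at ωB97M-V/def2-TZVP on geometries from B3LYP-D3(BJ)/def2-SVP in the gas phase, and a barrier is counted from the separated molecules. In the calculation, going from the substituted carbon at carbon path to the substituted carbon at sulfur path lowers the barrier in electronic energy above the separated molecules at ωB97M-V/def2-TZVP//B3LYP-D3(BJ)/def2-SVP in the gas phase by 2.2 kcal/mol, from 6.2 kcal/mol to 4.0 kcal/mol. The substituted carbon at sulfur path is favoured over the substituted carbon at carbon path, of the paths computed. For the two products, the reaction energy in electronic energy between the separate, relaxed molecules of the two sides at ωB97M-V/def2-TZVP//B3LYP-D3(BJ)/def2-SVP in the gas phase on the substituted carbon at sulfur path, -54.1 kcal/mol, is lower than that on the substituted carbon at carbon path, -51.6 kcal/mol.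

What sets the two transition states apart? In bond order, the mean share of their change in bond order that the two forming bonds have made at the transition state of the substituted carbon at sulfur path, 22%, is smaller than that at the transition state of the substituted carbon at carbon path, 28%. On the sulfur atom, the charge on S9 at the transition state of the substituted carbon at sulfur path, 0.04 e, is more negative than that at the transition state of the substituted carbon at carbon path, 0.09 e. With the method that built the geometries, the barrier in electronic energy above the separated molecules at B3LYP-D3(BJ)/def2-SVP in the gas phase on the substituted carbon at sulfur path, -0.9 kcal/mol, is lower than that on the substituted carbon at carbon path, 2.0 kcal/mol.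

Does the charge on S9 at the transition state go along with the barrier?

In this pair the lower barrier in electronic energy above the separated molecules at ωB97M-V/def2-TZVP//B3LYP-D3(BJ)/def2-SVP in the gas phase goes with the less positive charge on S9 at the transition state.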